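What can be read off the drawings before any number is asked for? One reactant is `N[CH:5](O)O`: C5 bears an amino group, two hydroxyl groups and the hydrogen H5. The other reactant is acetic acid, which carries a different set of labels in each channel. For channel 2 it is drawn as `C[C:7](=O)[OH:6]`, where C7 bears a methyl group, a doubly bonded oxygen and the hydroxyl oxygen O6. For channel 1 it is drawn as `C[C:7](O)=[O:1]`, and here the labelled oxygen, O1, is the doubly bonded one.

Which bonds have to change? In both channels C5-C7 forms and C5-H5 breaks. In channel 2, H5-O6 forms and C7-O6 breaks, and the product side holds two molecules, `C[C:7](=O)[C:5](N)(O)O` and water. In channel 1, H5-O1 forms, and C7-O1 drops to a single bond. The product side of channel 1 is one molecule, `CC(O)(O)C(N)(O)O`. In each channel the reacting atoms form a ring of four atoms at the transition state.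

What would one say from the drawings alone? The forecaster reasoned that three heteroatoms on C5 would leave its bond to H5 polarised and weak. It thought that the acid carbon would be a reluctant partner in either channel. The forecaster argued that channel 1 would give up only one sigma bond and trade the pi bond of the carbonyl group for two new bonds. It reasoned that channel 2 would also have to sever a strong carbon-oxygen single bond inside the four-membered arrangement, and that this should add to the energy of its transition state. The forecaster expected that channel 1 would have the lower barrier, and that the difference would be clear.

An energy means nothing until its convention is fixed: unless something else is named, an energy here is an electronic energy at B3LYP-D3/TZVP in the gas phase, and a barrier is counted from the separate reactants, each as the data set optimised it on its own. The energies are the RGD1 data set's own, at B3LYP-D3/TZVP; the set assigned each saddle point to its reaction with a trained classifier and reports no path followed from any of them at a DFT level; bond orders and charges are ours, at B3LYP-D3(BJ)/def2-SVP on the data set's geometries. On the two barriers, the blind forecast that channel 1 would have the lower barrier does not hold: the barrier in electronic energy at B3LYP-D3/TZVP in the gas phase (above the separate reactants, each as the data set optimised it on its own) on channel 2, 68.5 kcal/mol, is lower than that on channel 1, 72.9 kcal/mol. As for the size of the difference, the blind forecast of 8.0 kcal/mol for the gap by which channel 1 would lie below the other, both barriers taken in electronic energy at B3LYP-D3/TZVP in the gas phase (above the separate reactants, each as the data set optimised it on its own), came out 12.4 kcal/mol too large. Stated directly, channel 2 has the lower barrier of the two channels told here, and the barrier in electronic energy at B3LYP-D3/TZVP in the gas phase (above the separate reactants, each as the data set optimised it on its own) of channel 2 lies 4.4 kcal/mol below that of channel 1.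

What do the two saddle points look like? The optimised structure for channel 2 has lengths of 2.20 Å for C5-C7 and 1.20 Å for H5-O6 and 1.49 Å for C5-H5 and 1.73 Å for C7-O6 at the transition state of channel 2. That of channel 1 has lengths of 2.31 Å for C5-C7 and 1.17 Å for H5-O1 and 1.54 Å for C5-H5 at the transition state of channel 1.

A length alone does not tell how far a bond has changed, and a scale is needed: bond orders are Wiberg bond orders in the IAO basis, at B3LYP-D3(BJ)/def2-SVP on the data set's geometries. In channel 2, C5-C7 stands at 34% of its change in bond order at the transition state of channel 2, and C5-H5 stands at 68% of its change in bond order. The two bonds to O6 come next: H5-O6 stands at 47% of its change in bond order, and C7-O6 stands at 53% of its change in bond order. Within that one picture, at the transition state of channel 2, C5-H5 is further along than C5-C7. In channel 1, C5-C7 stands at 27% of its change in bond order at the transition state of channel 1, H5-O1 stands at 49% of its change in bond order, and C5-H5 stands at 71% of its change in bond order. There, at the transition state of channel 1, C5-C7 is less advanced than C5-H5. On where the saddle points stand between the two sides, the transition state is central in both channels.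

Where do the two transition states differ when the shared bonds are set side by side? For the bond to hydrogen, the share of its change in bond order that C5-H5 has made at the transition state of channel 1, 71%, and that at the transition state of channel 2, 68%, are about the same. For the new carbon-carbon bond, the share of its change in bond order that C5-C7 has made at the transition state of channel 2, 34%, is larger than that at the transition state of channel 1, 27%.

What of the two product sides? By the computed energies, the reaction energy in electronic energy at B3LYP-D3/TZVP in the gas phase (between the molecules of the two sides, each as the data set optimised it on its own) on channel 1, -5.2 kcal/mol, is lower than that on channel 2, 4.2 kcal/mol.

And the carbon-carbon distance at the transition state? In this pair the lower barrier in electronic energy at B3LYP-D3/TZVP in the gas phase goes with the shorter C5-C7 distance at the transition state.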